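Student: What happens, bond by bond, when `CO[C@H]1[CH2:3][C@H:4]1[CH2:9][OH:6]` falls apart into `COC1C=C1`, `C=O` and `[H][H]`?

Tutor: Let us begin with what the drawing shows. The reactant is a three-membered carbon ring. One ring carbon carries a methoxy group and takes no direct part. The second ring carbon, C3, is a methylene and holds the hydrogen H3. The third ring carbon, C4, carries a hydroxymethyl arm: the methylene carbon C9, then the oxygen O6, then the hydrogen H6. With labels the reaction is `CO[C@H]1[CH2:3][C@H:4]1[CH2:9][OH:6]>>COC1[CH:3]=[CH:4]1.[O:6]=[CH2:9].[H][H]`. Walk round from H3 through C3, C4, C9 and O6 to H6 and you have six atoms, which close a ring in the transition state once the two hydrogens meet. Four bonds change as drawn. H3-H6 forms. C3-H3 breaks, C4-C9 breaks and O6-H6 breaks. What remains on the carbon ring lets C3-C4 rise to a double bond, and in the departing fragment C9-O6 rises to a double bond as well.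

A forecaster who saw only these structures gave an opinion. The forecaster reasoned that two strong bonds to hydrogen would have to be given up before the new bond between the hydrogens could pay anything back. It reasoned further that placing a double bond inside a three-membered ring should be costly, so the barrier was expected to be very high. The forecaster argued that a costly product should put the transition state late. On the sequence, the forecaster pictured the hydroxyl hydrogen moving off its oxygen first, and the bond between the hydrogens was expected to come only after that. The forecaster thought that the carbon-carbon cleavage would come at the end, so that the path would run in two stages through a single saddle point.

Now follow the path. Two conventions are needed beforehand. For the energies, the level is B3LYP-D3(BJ)/def2-SVP in the gas phase and the energies are given in electronic energy, unless something else is named; a barrier is counted from the minimum at the reactant end of the path. For the bonds, charges are IAO charges and bond orders are Wiberg bond orders in the IAO basis.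

Look at the start of the stretch, and there at how close the two hydrogens stand and how long the arm's link to the ring is: at 4% of the stretch of the path in which the bonds change the electronic energy at B3LYP-D3(BJ)/def2-SVP in the gas phase is 51.9 kcal/mol above the minimum at the reactant end of the path, with H3-H6 at 1.50 Å (bond order 0.03), C3-H3 at 1.12 Å (0.90), C4-C9 at 2.09 Å (0.83), O6-H6 at 0.97 Å (0.82).

How do the two bonds to hydrogen behave from there? The calculation finds that along the path C3-H3 and O6-H6 change together. On the sequence that was forecast: the blind forecast that O6-H6 would change before H3-H6 along the path stays open: the calculation does not settle it. On the number of stages: the forecast that the path would run in two stages does not hold: the path has a single stage.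

Where is the top of the path? In the calculation the transition state lies at 51% of the stretch of the path in which the bonds change. On its position: the blind forecast that the transition state would be late holds: judged by how far the bond changes have come, the transition state is late.

How high is that top? The calculation gives a 100.4 kcal/mol barrier in electronic energy above the minimum at the reactant end of the path at B3LYP-D3(BJ)/def2-SVP in the gas phase. On the same geometries a second functional gives a 107.0 kcal/mol barrier in electronic energy above the minimum at the reactant end of the path at ωB97M-V/def2-TZVP//B3LYP-D3(BJ)/def2-SVP in the gas phase. On the height: the blind forecast of 80.0 kcal/mol for the barrier in electronic energy above the minimum at the reactant end of the path at B3LYP-D3(BJ)/def2-SVP in the gas phase came out 20.4 kcal/mol too low.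

Finally go to the product end of the stretch and check each of the four bonds once again, the pair of hydrogens above all: at 100% of the stretch of the path in which the bonds change the electronic energy at B3LYP-D3(BJ)/def2-SVP in the gas phase is 89.0 kcal/mol above the minimum at the reactant end of the path, with H3-H6 at 0.76 Å (bond order 0.93), C3-H3 at 2.23 Å (0.02), C4-C9 at 2.45 Å (0.07), O6-H6 at 1.87 Å (0.05).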